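Two bonds have to be made in `CC[C:7]#[N+:1][N-:9]C.CS(=O)(=O)[C:5](C)=[CH2:6]>>CC[C:7]1=[N:1][N:9](C)[CH2:6][C@@:5]1(C)S(C)(=O)=O`: C7-C5 and N9-C6. No bond has to be broken outright. C5-C6 drops to a single bond, and C7-N1 goes from the triple bond of the drawing to a double bond.

Read the two molecules atom by atom. In `CC[C:7]#[N+:1][N-:9]C` the chain runs from C7, which carries the ethyl group, through N1 to N9, which carries the methyl group. As drawn, N1 bears the positive formal charge and N9 the negative one, and N1 has no substituent of its own. In `[CH2:6]=[C:5](C)S(C)(=O)=O` the double bond joins C5, which carries a methyl group and the sulfonyl group, to C6, a methylene end with two hydrogens. C7 meets C5 and N9 meets C6, so the two ends of the chain are tied to the two ends of the double bond, and the product `CC[C:7]1=[N:1][N:9](C)[CH2:6][C@@:5]1(C)S(C)(=O)=O` holds a ring of five atoms with N1 between C7 and N9. In that ring C5 is bonded to C7, C6, the methyl group and the sulfur of the sulfonyl group.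

As drawn, from left to right, this step is a 1,3-dipolar cycloaddition of a nitrile imine to an alkene.

Three things are open about the transition state: its place on the path, its height, and how far the two new bonds have come in it.

The setting, unless another is named: electronic energy, B3LYP-D3(BJ)/def2-SVP, the gas phase, with a barrier measured from the complex of the two partners. The bond orders are of Wiberg's kind, in the IAO basis and the charges are IAO charges. The atoms to look at are C7 and C5, and N9 and C6. Once 1% of the stretch of the path in which the bonds change lies behind, the electronic energy at B3LYP-D3(BJ)/def2-SVP in the gas phase has come to 1.3 kcal/mol above the complex of the two partners; C7-C5 measures 2.69 Å (bond order 0.07), N9-C6 measures 2.60 Å (0.11).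

Where on the path does the transition state lie? The transition state comes at 33% of the stretch of the path in which the bonds change.

How high does it stand? The calculation puts the climb at a 3.5 kcal/mol barrier above the complex of the two partners, in electronic energy at B3LYP-D3(BJ)/def2-SVP in the gas phase, and beside it stands a 4.6 kcal/mol barrier above the complex of the two partners, in electronic energy at ωB97M-V/def2-TZVP//B3LYP-D3(BJ)/def2-SVP in the gas phase.

How far has the making of the new bonds gone at that saddle point? At the transition state the two forming bonds stand, on average, at 22% of their change in bond order; under 40% counts as early and over 60% as late, so it is early; the per cent of the stretch measures something else, the place on the way. The path runs in one stage.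

Then C7-C5 and N9-C6 come back into view. Once 98% of the stretch of the path in which the bonds change lies behind, the electronic energy at B3LYP-D3(BJ)/def2-SVP in the gas phase has come to 41.7 kcal/mol below the complex of the two partners; C7-C5 measures 1.70 Å (bond order 0.89), N9-C6 measures 1.54 Å (0.94).

The path goes on beyond the point at 98% of that stretch: the energy there is still 14.4 kcal/mol above the minimum at the product end of the path. The calculation gives a reaction energy that comes to -56.1 kcal/mol between the minima at the two ends of the path, in electronic energy at B3LYP-D3(BJ)/def2-SVP in the gas phase.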